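`c1ccc(/[CH:1]=[CH:8]\[CH2:9][SiH3:6])cc1`

How does the silyl group travel from C9 to C1, and how much energy does the trip take?

Let us begin with the bonds that have to be made and broken: Si6-C1 forms and Si6-C9 breaks. Here is the step as drawn, with labels on the reacting atoms: `c1ccc(/[CH:1]=[CH:8]\[CH2:9][SiH3:6])cc1>>c1ccc([C@H:1]([SiH3:6])[CH:8]=[CH2:9])cc1`. Read the left side slowly. Si6 carries three hydrogens and is bonded to C9, a methylene carbon. C9 is bonded to C8, and C8 is joined by a double bond to C1, which bears the phenyl ring. Now read the right side. Si6 is bonded to C1, C1 still bears the phenyl ring, and a double bond now joins C8 to C9, with C9 at the end of the chain. So the double bond has moved as well: C8-C1 drops to a single bond and C9-C8 rises to a double bond. C1 ends up with four different groups on it.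

The step drawn here, read from left to right, is a 1,3-silyl shift of an allylsilane.

The drawing tells us which atoms change partners. The energy and the timing have to come from the calculation. For the numbers below, energies are given in electronic energy at B3LYP-D3(BJ)/def2-SVP in the gas phase, unless something else is named, and a barrier is counted from the minimum at the reactant end of the path. Also, by bond order is meant the Wiberg bond order in the IAO basis, by charge the IAO charge.

Watch Si6 and its distances to C1 and C9. 26% into the stretch of the path in which the bonds change, the electronic energy at B3LYP-D3(BJ)/def2-SVP in the gas phase stands at 40.5 kcal/mol above the minimum at the reactant end of the path; Si6-C1 is 2.56 Å long (bond order 0.08), Si6-C9 is 2.18 Å long (0.53). The path has a single stage.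

Where does the transition state lie, measured along the bond changes? The transition state lies at 45% of the stretch of the path in which the bonds change. Judged by how far the bond changes have come, the transition state is central.

How high does it stand? The climb comes out as a barrier of 47.4 kcal/mol in electronic energy above the minimum at the reactant end of the path at B3LYP-D3(BJ)/def2-SVP in the gas phase. A second level of theory gives a barrier of 47.9 kcal/mol in electronic energy above the minimum at the reactant end of the path at ωB97M-V/def2-TZVP//B3LYP-D3(BJ)/def2-SVP in the gas phase.

Do the two bonds to Si6 change together, or one after the other? Along the path Si6-C1 lags behind Si6-C9. Si6-C9 is half changed at 31% of the stretch of the path in which the bonds change. Si6-C1 is half changed at 60% of that stretch.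

Which of the two has come further at the transition state? At the transition state, Si6-C1 is less advanced than Si6-C9.

Look once more at Si6 and the atoms C1 and C9. 98% into the stretch of the path in which the bonds change, the electronic energy at B3LYP-D3(BJ)/def2-SVP in the gas phase stands at 15.0 kcal/mol above the minimum at the reactant end of the path; Si6-C1 is 1.95 Å long (bond order 0.83), Si6-C9 is 2.94 Å long (0.04). At 98% of that stretch the path is not yet at its end: the energy there lies 10.9 kcal/mol above the minimum at the product end of the path. The calculation arrives at a reaction energy in electronic energy between the minima at the two ends of the path at B3LYP-D3(BJ)/def2-SVP in the gas phase that comes to 4.1 kcal/mol.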